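Take the reaction as drawn, `CC(=O)O[C:3](=[CH2:1])[N-:9][N+:6]#[C:8]c1ccccc1>>CC(=O)O[C:3]1=[N:9][N:6]=[C:8](c2ccccc2)[CH2:1]1`, and read off what sits on the reacting atoms. C3 carries an acetoxy group through its oxygen, and it is doubly bonded to C1, a methylene end with two hydrogens. C8, at the other end, carries a phenyl ring. Between them stand two nitrogens: N9, bonded to C3 and drawn with a formal negative charge, and N6, drawn with a formal positive charge and triply bonded to C8.

As drawn, from left to right, this step is a 1,5-electrocyclisation of an N-vinyl nitrile imine.

What is the reactant, then? The reactant `[CH2:1]=[C:3]([N-:9][N+:6]#[C:8]c1ccccc1)OC(C)=O` is an open chain of five atoms, running C1, C3, N9, N6, C8, with a methylene at one end and a phenyl-bearing carbon at the other, and its two opposite formal charges cancel. Neither nitrogen carries a substituent, on either side of the reaction.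

Which bonds change? The two ends of the chain meet: C8-C1 forms, and that is the one new bond. None breaks. The other three change their order. N9-C3 rises to a double bond. C3-C1 drops to a single bond. C8-N6, triple in the reactant, is a double bond in the product.

And what is new in the product `CC(=O)O[C:3]1=[N:9][N:6]=[C:8](c2ccccc2)[CH2:1]1`? A five-membered ring of three carbons and two adjacent nitrogens, drawn with no formal charges. C1 now bears its two hydrogens as a ring methylene between C3 and C8. C3 bears the acetoxy oxygen beside its double bond to N9, and C8 bears the phenyl ring beside its double bond to N6.

Both barriers are electronic energies in the gas phase, counted from the reactant at its lowest located minimum, on geometries from B3LYP-D3(BJ)/def2-SVP. This step's barrier is 18.9 kcal/mol at B3LYP/def2-SVP and 19.3 kcal/mol at B3LYP-D3(BJ)/def2-SVP: it moves by +0.4 kcal/mol. The 100 steps of its class computed alike show -1.5 kcal/mol in the median for that change, eight of ten between -2.0 kcal/mol and -0.7 kcal/mol: this step lies over the upper end of that span. For a next step of this class computed alike: add the class's median to the barrier at B3LYP/def2-SVP and allow for 0.8 kcal/mol: in eight of ten or more of these steps the sum lay that near the barrier at B3LYP-D3(BJ)/def2-SVP. For this step the sum did not come within the allowance: 17.4 kcal/mol, 1.9 kcal/mol from its barrier at B3LYP-D3(BJ)/def2-SVP; taken as it is, the barrier at B3LYP/def2-SVP misses that at B3LYP-D3(BJ)/def2-SVP by 0.4 kcal/mol; this step is one of the 100 steps counted.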